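Student: When `[O-][N+]#CBr` meets `C1=C(c2ccccn2)CCC1`, which way round does the new ring close?

Tutor: Both paths start from these same two molecules, and they differ in one thing: which end of the three-atom unit goes to which end of the double bond. Put the labels on and read the partners slowly. In `Br[C:8]#[N+:9][O-:4]`, C8 carries the bromine and is joined to N9, and N9 is joined to O4. N9 has the formal positive charge and O4 the formal negative one, with C8 and O4 as the two ends of the unit. In `c1ccc([C:1]2=[CH:3]CCC2)nc1`, a ring of five carbons holds the double bond between C1 and C3. C1 carries the pyridyl group, while C3 carries a hydrogen.

Path 1 is drawn like this: `Br[C:8]#[N+:9][O-:4].c1ccc([C:1]2=[CH:3]CCC2)nc1>>Br[C:8]1=[N:9][O:4][C@@:1]2(c3ccccn3)CCC[C@@H:3]12`. Here C8-C3 forms and O4-C1 forms, and the oxygen ends up on the carbon with the pyridyl group. Path 2 is drawn like this: `Br[C:8]#[N+:9][O-:4].c1ccc([C:1]2=[CH:3]CCC2)nc1>>Br[C:8]1=[N:9][O:4][C@H:3]2CCC[C@@:1]12c1ccccn1`. Here C8-C1 forms and O4-C3 forms, and the oxygen ends up on the carbon with the hydrogen. On each path two bonds form, the bond between C1 and C3 drops to a single bond, and the triple bond between C8 and N9 drops to a double bond. Each product holds a new ring of five atoms, made of C8, N9, O4, C1 and C3, and the bromine stays on C8.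

Three things are open. How far has each new bond come at its transition state? How high is each barrier? And where do the two transition states differ?

Let us settle our yardstick for the bonds: the bond orders are of Wiberg's kind, in the IAO basis and the charges are IAO charges, at B3LYP-D3(BJ)/def2-SVP. On both paths the reacting atoms form a ring of five atoms at the transition state. Take path 1, with its new bonds C8-C3 and O4-C1. In the optimised structure, C8-C3 stands at 25% of its change in bond order at the transition state of path 1, and O4-C1 stands at 14% of its change in bond order. Turn to path 2, with its new bonds C8-C1 and O4-C3. Here C8-C1 stands at 24% of its change in bond order at the transition state of path 2, and O4-C3 stands at 22% of its change in bond order. Where do these saddle points sit along their paths? In the calculation, the transition state is early in both paths.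

Now the energies, and a word on what they are: unless something else is named, an energy here is an electronic energy at ωB97M-V/def2-TZVP on geometries from B3LYP-D3(BJ)/def2-SVP in the gas phase and a barrier is counted from the separated molecules. Set beside each other, the barrier in electronic energy above the separated molecules at ωB97M-V/def2-TZVP//B3LYP-D3(BJ)/def2-SVP in the gas phase on path 2, 7.9 kcal/mol, and that on path 1, 7.0 kcal/mol, are about the same. Can these two barriers name one path? The calculation has this answer: the barrier in electronic energy above the separated molecules at ωB97M-V/def2-TZVP//B3LYP-D3(BJ)/def2-SVP in the gas phase of path 1 and that of path 2 lie 0.9 kcal/mol apart, which counts as about the same. Path 1 and path 2 lie too close to name a winner.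

Next we look at what separates the two transition states, one question at a time. Do C8 and O4 carry different charges on the two paths? The two paths are about the same in the charge on C8 and the charge on O4, all at the transition state. Now take C1 and C3, the two atoms that trade partners. Path 1 has -0.13 e on C3 at the transition state of path 1 and 0.02 e on C1. Path 2 has -0.09 e on C3 at the transition state of path 2 and -0.02 e on C1.

What about the two products, which differ in where the oxygen and C8 are attached? Here the reaction energy in electronic energy between the separate, relaxed molecules of the two sides at ωB97M-V/def2-TZVP//B3LYP-D3(BJ)/def2-SVP in the gas phase on path 2, -59.5 kcal/mol, is higher than that on path 1, -62.7 kcal/mol. One last pair of barriers belongs beside the ones we started from: the barrier in electronic energy above the separated molecules at B3LYP-D3(BJ)/def2-SVP in the gas phase on path 1, 1.6 kcal/mol, is lower than that on path 2, 3.2 kcal/mol.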